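`c1c[n:4]ccc1C1CCC1.[CH2:7]1[O:8][O:9]1`

How high is the barrier when this pyridine meets this dioxirane, and how far does that number differ from one level of theory to another?

Let us take it slowly and begin with the drawing. N4 is the nitrogen of a six-membered ring, each of its two neighbours is a ring carbon bearing one hydrogen, and N4 itself carries no group. The one substituent on that ring is a four-membered carbon ring, and it stands on the ring carbon opposite N4. The partner is a three-membered ring of C7, O8 and O9, and C7 bears two hydrogens.

The reaction as drawn is `c1c[n:4]ccc1C1CCC1.[CH2:7]1[O:8][O:9]1>>c1c[n+:4]([O-:8])ccc1C1CCC1.[CH2:7]=[O:9]`.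

Now read the two sides against each other. N4-O8 forms, O8-O9 breaks and O8-C7 breaks. O9-C7 rises to a double bond, so C7 and O9 leave as a molecule of their own. N4 ends with a positive formal charge and O8 with a negative one.

The step drawn here, read from left to right, is an oxidation of a pyridine at nitrogen to its N-oxide by a dioxirane.

The drawing stops there, and three questions stay open. How high is the saddle point above the two separate molecules? How much energy lies between the two sides? And how far do those numbers differ from level to level?

The saddle point and the minima on both sides were optimised at B3LYP-D3(BJ)/def2-SVP, and every other level here is a single point on those geometries. The level is B3LYP-D3(BJ)/def2-SVP in the gas phase, the energies are given in electronic energy and a barrier is counted from the separated molecules, unless something else is named.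

We start at the geometry's own level, where the calculation gives a barrier of 9.1 kcal/mol at B3LYP-D3(BJ)/def2-SVP in the gas phase, in electronic energy, above the separated molecules. Beside that barrier stands a reaction energy of -34.3 kcal/mol at B3LYP-D3(BJ)/def2-SVP in the gas phase, in electronic energy, between the separate, relaxed molecules of the two sides.

Two of the other levels keep the basis set of the geometry's level and change the functional. What does PBE0-D3(BJ)/def2-SVP make of this saddle point? Its single point yields a barrier of 12.8 kcal/mol at PBE0-D3(BJ)/def2-SVP//B3LYP-D3(BJ)/def2-SVP in the gas phase, in electronic energy, above the separated molecules. With it comes a reaction energy of -32.9 kcal/mol at PBE0-D3(BJ)/def2-SVP//B3LYP-D3(BJ)/def2-SVP in the gas phase, in electronic energy, between the separate, relaxed molecules of the two sides. From B3LYP-D3(BJ)/def2-SVP to PBE0-D3(BJ)/def2-SVP//B3LYP-D3(BJ)/def2-SVP the barrier, counted from the separated molecules, rises by 3.7 kcal/mol; both barriers are in electronic energy in the gas phase.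

And ωB97X-D/def2-SVP? Here the calculation arrives at a barrier of 17.8 kcal/mol at ωB97X-D/def2-SVP//B3LYP-D3(BJ)/def2-SVP in the gas phase, in electronic energy, above the separated molecules. For the two sides this level has a reaction energy of -31.6 kcal/mol at ωB97X-D/def2-SVP//B3LYP-D3(BJ)/def2-SVP in the gas phase, in electronic energy, between the separate, relaxed molecules of the two sides. From B3LYP-D3(BJ)/def2-SVP to ωB97X-D/def2-SVP//B3LYP-D3(BJ)/def2-SVP the barrier, counted from the separated molecules, rises by 8.7 kcal/mol; both barriers are in electronic energy in the gas phase.

The remaining two levels each bring a basis set of their own. Take M06-2X/6-31G(d), which assigns the saddle point a barrier of 23.1 kcal/mol at M06-2X/6-31G(d)//B3LYP-D3(BJ)/def2-SVP in the gas phase, in electronic energy, above the separated molecules. The two sides stand apart by a reaction energy of -24.3 kcal/mol at M06-2X/6-31G(d)//B3LYP-D3(BJ)/def2-SVP in the gas phase, in electronic energy, between the separate, relaxed molecules of the two sides. From B3LYP-D3(BJ)/def2-SVP to M06-2X/6-31G(d)//B3LYP-D3(BJ)/def2-SVP the barrier, counted from the separated molecules, rises by 14.0 kcal/mol; both barriers are in electronic energy in the gas phase.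

That leaves ωB97M-V/def2-TZVP, with a barrier of 19.6 kcal/mol at ωB97M-V/def2-TZVP//B3LYP-D3(BJ)/def2-SVP in the gas phase, in electronic energy, above the separated molecules. Its single points on the minima yield a reaction energy of -27.1 kcal/mol at ωB97M-V/def2-TZVP//B3LYP-D3(BJ)/def2-SVP in the gas phase, in electronic energy, between the separate, relaxed molecules of the two sides. From B3LYP-D3(BJ)/def2-SVP to ωB97M-V/def2-TZVP//B3LYP-D3(BJ)/def2-SVP the barrier, counted from the separated molecules, rises by 10.5 kcal/mol; both barriers are in electronic energy in the gas phase.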